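Which bonds change in this step, and what can be said of its barrier?

The groups at the reacting atoms can be read straight from the drawing: `C[C:3](=[CH2:5])[C:4](c1cc(F)cc(F)c1)=[N+:8]=[N-:6]>>C[C:3]1=[C:4](c2cc(F)cc(F)c2)[N:8]=[N:6][CH2:5]1`.

The step drawn here, read from left to right, is a 1,5-electrocyclisation of a vinyldiazo compound to a 3H-pyrazole.

In the reactant, C3 carries a methyl group and is double-bonded to C5. The methylene end C5 carries two hydrogens, and N6 carries nothing beyond N8. The neighbour of C3 is C4, which carries a phenyl ring with fluorine at both meta positions and is also bonded to the diazo unit, N8 and then N6. N8 bears the formal positive charge and N6 the formal negative charge.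

One new bond is needed: C5-N6 forms, joining the two ends of the chain C5, C3, C4, N8, N6. The product is a five-membered ring of those atoms and carries no formal charge. C5-C3 drops to a single bond, which places the methylene group C5 between N6 and C3. C3-C4 rises to a double bond, and C4-N8 drops to a single bond.

No structure was relaxed in a solvent model: each such model acts on the gas-phase geometries as they are; barriers are heights above the reactant at its lowest located minimum; barriers are told in electronic energy, at B3LYP-D3(BJ)/def2-SVP.

From a conductor-like polarizable continuum model of acetonitrile to the SMD (solvation model based on density) continuum model of acetonitrile this step's barrier goes from 23.1 kcal/mol to 22.5 kcal/mol; that makes a shift of -0.6 kcal/mol.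

With 97 steps of this class counted, the shift of the barrier has -0.6 kcal/mol as its median and -0.7 kcal/mol to -0.3 kcal/mol as the span of eight in ten; this step belongs to those counted and lies within that span.

Turning to a further step of this class, the barrier in the conductor-like model of acetonitrile less 0.6 kcal/mol serves as the estimate of the one in the SMD model of acetonitrile; the margin on that is 0.3 kcal/mol (so far does the span reach from its median); the margin is on the shift alone, not on how true either model is.

Put to this step, the rule gives 23.1 kcal/mol less 0.6 kcal/mol, or 22.5 kcal/mol: to the tenth the barrier computed in the SMD model of acetonitrile; had nothing been taken off, 0.6 kcal/mol would lie between the two.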